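The bonds to be made and broken can be read off the labels in this scheme: `C[N-:4][N+:2]#[C:6]C(F)(F)F.CCO[C:9]#[CH:5]>>CCO[c:9]1[n:4](C)[n:2][c:6](C(F)(F)F)[cH:5]1`. As drawn, from left to right, this step is a 1,3-dipolar cycloaddition of a nitrile imine to an alkyne.

Two bonds form: C6-C5 and N4-C9. None breaks outright. The nitrile imine, `C[N-:4][N+:2]#[C:6]C(F)(F)F`, has its reacting atoms in a row: N4, N2 and C6. N4 carries a methyl group and the formal negative charge, and a single bond joins it to N2. N2 carries the formal positive charge, and a triple bond joins it to C6. C6 bears the trifluoromethyl group and no hydrogen. The alkyne, `CCO[C:9]#[CH:5]`, brings two reacting atoms, C9 and C5, joined by a triple bond. C9 bears the ethoxy group through its oxygen, and C5 bears a hydrogen. The drawing pairs the atoms in one particular way: the carbon of the nitrile imine, C6, meets the hydrogen-bearing alkyne carbon, C5, and the methyl-bearing nitrogen, N4, meets the ethoxy-bearing carbon, C9. C6-N2 and C5-C9 remain links between the same atoms, and neither is drawn as a triple bond in the product. The product, `CCO[c:9]1[cH:5][c:6](C(F)(F)F)[n:2][n:4]1C`, is a pyrazole: the two new bonds close a five-membered ring of N4, N2, C6, C5 and C9, with the methyl group on N4, the trifluoromethyl group on C6, the ethoxy group on C9 and the hydrogen on C5.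

On geometries from B3LYP-D3(BJ)/def2-SVP throughout: electronic energies in the gas phase, with barriers from the complex of the two partners. From the separated molecules this step's barrier at B3LYP-D3(BJ)/def2-SVP reads 0.4 kcal/mol; they first bind to a complex 7.1 kcal/mol below them, and from that complex the barriers here are counted. The depth of the complex is no sharp number here: in a double-zeta basis close partners borrow each other's basis functions, and that lowers both the complex and the transition state by a few kcal/mol against the separated molecules. The barrier of this step: 7.5 kcal/mol at B3LYP-D3(BJ)/def2-SVP; 7.7 kcal/mol at B3LYP-D3(BJ)/def2-TZVP; the move, +0.2 kcal/mol. That move has a median of +0.8 kcal/mol in its class (153 steps computed alike) and runs from 0.0 kcal/mol to +1.3 kcal/mol in eight of ten: this step lies inside that span. What to allow for on a next step of this class computed alike: 0.8 kcal/mol around the barrier at B3LYP-D3(BJ)/def2-SVP with the class's median added, as in eight of ten or more of these steps. This step's own sum, 8.3 kcal/mol, misses its barrier at B3LYP-D3(BJ)/def2-TZVP by 0.6 kcal/mol: within the allowance; without the median added the miss is 0.2 kcal/mol; this step is one of the 153 steps counted.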